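`[NH:1]=[CH2:4].[H]/N=[CH:7]\[CH:8](CN)[NH2:2]`

As drawn, C8 in `[H]/N=[CH:7]\[CH:8](CN)[NH2:2]` carries three groups besides its hydrogen: the amino nitrogen N2, which holds H2, an aminomethyl group, and the imine carbon C7. C7 in turn is doubly bonded to a nitrogen bearing one hydrogen. The partner `[NH:1]=[CH2:4]` is a plain imine with a methylene end at C4 and a nitrogen N1 that carries one hydrogen. The two react as `[NH:1]=[CH2:4].[H]/N=[CH:7]\[CH:8](CN)[NH2:2]>>[H]/N=[CH:7]\[CH2:4][NH2:1].[H]/[N:2]=[CH:8]/CN`. Reading the two sides against each other, C7 leaves C8 and ends up on C4, and H2 leaves N2 and ends up on N1. C4-C7 forms and N1-H2 forms, while C8-C7 breaks and N2-H2 breaks. C8-N2 rises to a double bond and C4-N1 drops to a single bond. The two products carry the same groups: each is an imine with an aminomethyl group on the imine carbon. The reacting atoms C4, N1, H2, N2, C8 and C7 form a ring of six atoms at the transition state.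

What follows is electronic energy at B3LYP-D3(BJ)/def2-SVP in the gas phase wherever nothing else is named, with each barrier counted from the complex of the two partners. By bond order is meant the Wiberg bond order in the IAO basis. The bonds to look at are C4-C7 and N2-H2, and with them C8-C7 and N1-H2. 2% into the stretch of the path in which the bonds change, the electronic energy at B3LYP-D3(BJ)/def2-SVP in the gas phase stands at 24.7 kcal/mol above the complex of the two partners; C4-C7 is 2.33 Å long (bond order 0.08), N1-H2 is 1.83 Å long (0.08), C8-C7 is 1.61 Å long (0.92), N2-H2 is 1.02 Å long (0.84).

Where, along the changes at C4, C7, C8 and H2, does the transition state lie? The transition state lies at 53% of the stretch of the path in which the bonds change, and judged by how far the bond changes have come, the transition state is central. The climb to the saddle point of this shift of C7 from C8 to C4 comes out as a 57.8 kcal/mol barrier in electronic energy above the complex of the two partners at B3LYP-D3(BJ)/def2-SVP in the gas phase and as a 66.9 kcal/mol barrier in electronic energy above the complex of the two partners at ωB97M-V/def2-TZVP//B3LYP-D3(BJ)/def2-SVP in the gas phase.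

Which has come further at the transition state, C4-C7 or N1-H2? C4-C7 is further along than N1-H2 at the transition state. And C8-C7 against N2-H2? At the transition state, N2-H2 is less advanced than C8-C7. The path runs in one stage. Do N2-H2 and N1-H2, the two bonds at H2, change together or one after the other? Along the path N2-H2 and N1-H2 change together. At what point of the stretch is each of them half changed? N1-H2 is half changed at 62% of the stretch of the path in which the bonds change, and N2-H2 is half changed at 62% of that stretch.

N1-H2 and C8-C7 are the bonds to look at next. 75% into the stretch of the path in which the bonds change, the electronic energy at B3LYP-D3(BJ)/def2-SVP in the gas phase stands at 36.7 kcal/mol above the complex of the two partners; C4-C7 is 1.74 Å long (bond order 0.84), N1-H2 is 1.04 Å long (0.74), C8-C7 is 2.19 Å long (0.15), N2-H2 is 1.56 Å long (0.17). At 75% of that stretch the path is not yet at its end: the energy there lies 42.1 kcal/mol above the minimum at the product end of the path. The calculation gives a reaction energy of -5.4 kcal/mol in electronic energy between the minima at the two ends of the path at B3LYP-D3(BJ)/def2-SVP in the gas phase.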